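The bonds I have to make in `F/[CH:2]=[CH:7]/[CH:1]=[CH2:3].O=C1NC(=O)[CH:6]=[CH:9]1>>O=C1NC(=O)[C@@H:6]2[C@@H:2](F)[CH:7]=[CH:1][CH2:3][C@H:9]12` are C3-C9 and C2-C6. The drawing shows no bond lost outright. C3-C1, C7-C2 and C9-C6 each drop to a single bond. C1-C7 rises to a double bond. As drawn, from left to right, this step is a Diels-Alder reaction.

I read the partners next. The diene is `[CH2:3]=[CH:1]/[CH:7]=[CH:2]/F`, with fluorine on C2 and a methylene end at C3. The other partner is `O=C1[CH:9]=[CH:6]C(=O)N1`, and C9 and C6 are the two ring carbons joined by its double bond. Going round the product, C2, C7, C1, C3, C9 and C6 make a ring of six carbons.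

I take the exo saddle point, where the reacting atoms form a ring of six atoms. That saddle point and the minima on both sides were optimised at B3LYP-D3(BJ)/def2-SVP. Every other level is a single point on those geometries. So I have two questions. What does each other level do to the barrier? And how high is the barrier at each one?

Energies are given in electronic energy at B3LYP-D3(BJ)/def2-SVP in the gas phase and a barrier is counted from the separated molecules, unless something else is named.

I take the three other levels in turn, one functional after the other. With B3LYP-D3(BJ)/def2-SVP as the reference, B3LYP/6-31G(d)//B3LYP-D3(BJ)/def2-SVP gives a barrier, counted from the separated molecules, that is 9.2 kcal/mol higher, in electronic energy in the gas phase. Then I keep the geometry's basis set and take another functional. With B3LYP-D3(BJ)/def2-SVP as the reference, PBE0-D3(BJ)/def2-SVP//B3LYP-D3(BJ)/def2-SVP gives a barrier, counted from the separated molecules, that is 1.7 kcal/mol lower, in electronic energy in the gas phase. Then I stay with that functional and take another basis set. With B3LYP-D3(BJ)/def2-SVP as the reference, PBE0-D3(BJ)/def2-TZVP//B3LYP-D3(BJ)/def2-SVP gives a barrier, counted from the separated molecules, that is 1.2 kcal/mol higher, in electronic energy in the gas phase.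

With the shifts settled, I turn to the barriers themselves. The barrier in electronic energy above the separated molecules in the gas phase, always with the saddle point and the minima on both sides as optimised at B3LYP-D3(BJ)/def2-SVP, comes to 9.2 kcal/mol at B3LYP-D3(BJ)/def2-SVP, 18.4 kcal/mol at B3LYP/6-31G(d), 7.5 kcal/mol at PBE0-D3(BJ)/def2-SVP and 10.4 kcal/mol at PBE0-D3(BJ)/def2-TZVP.

Now I look at the two ends of the step. The geometry's own level comes first, with a reaction energy of -46.8 kcal/mol at B3LYP-D3(BJ)/def2-SVP in the gas phase, in electronic energy, between the separate, relaxed molecules of the two sides. I keep the same order of levels, and next stands a reaction energy of -38.3 kcal/mol at B3LYP/6-31G(d)//B3LYP-D3(BJ)/def2-SVP in the gas phase, in electronic energy, between the separate, relaxed molecules of the two sides. The last two entries are a reaction energy of -56.5 kcal/mol at PBE0-D3(BJ)/def2-SVP//B3LYP-D3(BJ)/def2-SVP in the gas phase, in electronic energy, between the separate, relaxed molecules of the two sides and a reaction energy of -50.5 kcal/mol at PBE0-D3(BJ)/def2-TZVP//B3LYP-D3(BJ)/def2-SVP in the gas phase, in electronic energy, between the separate, relaxed molecules of the two sides.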